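`C[C:6]1(C)[CH:5]=[CH:8][CH:7]=[CH:4][S:9]1`

Take the ring in your mind and walk round it with me. S9 is bonded to two carbons: C4, which carries one hydrogen, and C6, which carries two methyl groups and no hydrogen. C6 is joined to C5, C5 is double-bonded to C8, C8 is joined to C7, and C7 is double-bonded to C4, so you have a six-membered ring with one saturated carbon. Here is the step as drawn: `C[C:6]1(C)[CH:5]=[CH:8][CH:7]=[CH:4][S:9]1>>C[C:6](C)=[CH:5]/[CH:8]=[CH:7]\[CH:4]=[S:9]`.

What changes? S9-C6 breaks. S9-C4 rises to a double bond, C6-C5 rises to a double bond, and C8-C7 rises to a double bond. C5-C8 drops to a single bond, and C7-C4 drops to a single bond. The step drawn here, read from left to right, is a six-electron ring opening of a 2H-thiopyran, in which the bond from sulfur to the saturated ring carbon breaks, to an open-chain thiocarbonyl compound with a cis middle double bond.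

What would you expect from these structures alone? The forecaster reasoned that the tertiary carbon C6 would hold sulfur by a comparatively weak bond. It thought the new alkene at C6 would be well stabilized. Both effects should ease the barrier and the cost of the open form. The forecaster judged that the thiocarbonyl at C4 would be a poor pi bond since carbon and sulfur p orbitals should overlap weakly. It mistakenly expected the open chain to give up cyclic delocalization, which the ring does not have, since the saturated carbon C6 interrupts its conjugation. The forecaster concluded that the open form would lie above the ring. The barrier should sit above the product, since the carbon-sulfur bond would have to stretch considerably before the thiocarbonyl began to form. The long soft carbon-sulfur bond should still break with modest distortion.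

How high is the climb, then? Now you need a convention: the level is ωB97M-V/def2-TZVP//B3LYP-D3(BJ)/def2-SVP in the gas phase and the energies are given in electronic energy, unless something else is named; a barrier is counted from the reactant at its lowest located minimum. For this ring opening, the calculation gives a barrier of 30.9 kcal/mol in electronic energy above the reactant at its lowest located minimum at ωB97M-V/def2-TZVP//B3LYP-D3(BJ)/def2-SVP in the gas phase. The blind forecast of 30.0 kcal/mol for the barrier in electronic energy above the reactant at its lowest located minimum at ωB97M-V/def2-TZVP//B3LYP-D3(BJ)/def2-SVP in the gas phase came out 0.9 kcal/mol too low, which counts as a hit.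

Is that the only number you can call the barrier? Walk up the ladder of energies with me. Next comes a barrier of 29.5 kcal/mol in electronic energy with zero-point energy above the reactant at its lowest located minimum at ωB97M-V/def2-TZVP//B3LYP-D3(BJ)/def2-SVP in the gas phase. Enthalpy is the following rung, with a barrier of 29.6 kcal/mol in enthalpy above the reactant at its lowest located minimum at ωB97M-V/def2-TZVP//B3LYP-D3(BJ)/def2-SVP in the gas phase.

What is a free energy of activation? It is the quantity, saddle point minus reactant, that enters the rate constant of the step. The harmonic treatment gives a barrier of 29.3 kcal/mol in free energy (harmonic, 1 atm) above the reactant at its lowest located minimum at ωB97M-V/def2-TZVP//B3LYP-D3(BJ)/def2-SVP in the gas phase. Low modes after Grimme give a barrier of 29.2 kcal/mol in free energy (low modes after Grimme, 1 atm) above the reactant at its lowest located minimum at ωB97M-V/def2-TZVP//B3LYP-D3(BJ)/def2-SVP in the gas phase. And the standard state? Here you land on a barrier of 29.2 kcal/mol in free energy (low modes after Grimme, 1 M) above the reactant at its lowest located minimum at ωB97M-V/def2-TZVP//B3LYP-D3(BJ)/def2-SVP in the gas phase.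

Where does the step lead? The path has a reaction energy of 23.9 kcal/mol in electronic energy between the minima at the two ends of the path at ωB97M-V/def2-TZVP//B3LYP-D3(BJ)/def2-SVP in the gas phase. The same path shows a reaction energy of 17.4 kcal/mol in electronic energy between the minima at the two ends of the path at B3LYP-D3(BJ)/def2-SVP in the gas phase. The two sides have a reaction energy of 17.2 kcal/mol in electronic energy between the separate, relaxed molecules of the two sides at ωB97M-V/def2-TZVP//B3LYP-D3(BJ)/def2-SVP in the gas phase. The blind forecast of 7.0 kcal/mol for the reaction energy in electronic energy between the separate, relaxed molecules of the two sides at ωB97M-V/def2-TZVP//B3LYP-D3(BJ)/def2-SVP in the gas phase came out 10.2 kcal/mol too low.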